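In `COC(=O)c1ccc(/[CH:9]=[S+:8]/[O-:3])cc1.CC(=O)[C:5]#[CH:6]>>COC(=O)c1ccc([C@@H:9]2[S:8][O:3][CH:6]=[C:5]2C(C)=O)cc1`, C9 carries one hydrogen and a benzene ring bearing a methyl ester group, S8 stands between C9 and O3 with a formal positive charge, and O3 has a formal negative charge. On the other side, C5 carries the acetyl group and C6 carries one hydrogen. The step drawn here, read from left to right, is a 1,3-dipolar cycloaddition of a sulfine (a thiocarbonyl oxide) to an alkyne. Two bonds form, C9-C5 and O3-C6. C9-S8 drops to a single bond, and the triple bond C5-C6 becomes a double bond. The product holds a five-membered ring of C9, S8, O3, C6 and C5.

The forecaster reasoned that the acetyl group on C5 made the alkyne strongly electrophilic. Charge transfer from the sulfine to the alkyne should lower the barrier relative to an unactivated alkyne. The forecaster judged that the aryl ring and its ester would have a modest net effect. The forecaster reasoned that the step would be strongly exothermic, with two new sigma bonds replacing the alkyne pi bond and the formal pi system of the dipole. It expected the weak sulfur-oxygen bond and the lost conjugation between the aryl ring and C9 to offset part of this.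

How high is the saddle point? Energies are given in electronic energy at ωB97M-V/def2-TZVP//B3LYP-D3(BJ)/def2-SVP in the gas phase, unless something else is named, and a barrier is counted from the separated molecules. The calculation gives a barrier of 13.8 kcal/mol in electronic energy above the separated molecules at ωB97M-V/def2-TZVP//B3LYP-D3(BJ)/def2-SVP in the gas phase. The blind forecast of 16.0 kcal/mol for the barrier in electronic energy above the separated molecules at ωB97M-V/def2-TZVP//B3LYP-D3(BJ)/def2-SVP in the gas phase lies 2.2 kcal/mol over the calculated value. The same saddle point can be quoted in other kinds of energy. The zero-point correction brings a barrier of 15.0 kcal/mol in electronic energy with zero-point energy above the separated molecules at ωB97M-V/def2-TZVP//B3LYP-D3(BJ)/def2-SVP in the gas phase. Enthalpy comes next, with a barrier of 14.4 kcal/mol in enthalpy above the separated molecules at ωB97M-V/def2-TZVP//B3LYP-D3(BJ)/def2-SVP in the gas phase. Free energy then brings a barrier of 28.2 kcal/mol in free energy (harmonic, 1 atm) above the separated molecules at ωB97M-V/def2-TZVP//B3LYP-D3(BJ)/def2-SVP in the gas phase. The treatment of low modes after Grimme places the entropy of each vibration between that of a harmonic oscillator and that of a free rotor, closer to the rotor the softer the vibration, while zero-point energy and enthalpy stay harmonic. This treatment gives a barrier of 29.0 kcal/mol in free energy (low modes after Grimme, 1 atm) above the separated molecules at ωB97M-V/def2-TZVP//B3LYP-D3(BJ)/def2-SVP in the gas phase. The standard state comes last. The harmonic treatment then gives a barrier of 26.4 kcal/mol in free energy (harmonic, 1 M) above the separated molecules at ωB97M-V/def2-TZVP//B3LYP-D3(BJ)/def2-SVP in the gas phase. The Grimme treatment gives a barrier of 27.1 kcal/mol in free energy (low modes after Grimme, 1 M) above the separated molecules at ωB97M-V/def2-TZVP//B3LYP-D3(BJ)/def2-SVP in the gas phase.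

The count can also start where the two partners already lie together. From that minimum the climb comes to a barrier of 20.6 kcal/mol in electronic energy above the complex of the two partners at ωB97M-V/def2-TZVP//B3LYP-D3(BJ)/def2-SVP in the gas phase. Free energy on the same zero gives a barrier of 22.5 kcal/mol in free energy (low modes after Grimme, 1 M) above the complex of the two partners at ωB97M-V/def2-TZVP//B3LYP-D3(BJ)/def2-SVP in the gas phase.

What remains is where the step leads. The path shows a -52.4 kcal/mol reaction energy in electronic energy between the minima at the two ends of the path at ωB97M-V/def2-TZVP//B3LYP-D3(BJ)/def2-SVP in the gas phase. The path also has a -60.1 kcal/mol reaction energy in electronic energy between the minima at the two ends of the path at B3LYP-D3(BJ)/def2-SVP in the gas phase. The step has a -59.3 kcal/mol reaction energy in electronic energy between the separate, relaxed molecules of the two sides at ωB97M-V/def2-TZVP//B3LYP-D3(BJ)/def2-SVP in the gas phase. The blind forecast of -38.0 kcal/mol for the reaction energy in electronic energy between the separate, relaxed molecules of the two sides at ωB97M-V/def2-TZVP//B3LYP-D3(BJ)/def2-SVP in the gas phase lies 21.3 kcal/mol over the calculated value.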